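Picture what the forecaster had on the desk, and what was missing from it. There were the two drawn reactants, the drawn product, the list of bonds that change, and the name of the method. There was no geometry, no energy and no bond order. Let us take the same starting point. The reaction is `CC(=O)[C:3]#[N+:4][O-:1].CN(C)/[CH:6]=[CH:9]/C#N>>CC(=O)[C:3]1=[N:4][O:1][C@H:9](C#N)[C@H:6]1N(C)C`, and partner A is `CC(=O)[C:3]#[N+:4][O-:1]`, which bears O1, C3 and N4, and partner B is `CN(C)/[CH:6]=[CH:9]/C#N`, which bears C6 and C9.

What can you read off the drawing? In partner A an acetyl group stands on C3, and the chain runs from C3 through N4, with its formal positive charge, to O1, with its formal negative charge. In partner B a dimethylamino group stands on C6 and a cyano group on C9, and the two carbons share a double bond. In the product C3-C6 is a new bond and O1-C9 is a new bond. The drawn product therefore holds a ring of five atoms, made of one oxygen, one nitrogen and three carbons.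

How did the reasoning go from there? The forecaster reasoned that the acetyl group would pull electron density away from C3 and make that end of partner A electrophilic. It reasoned that the amino group would feed density into the double bond of partner B, while the cyano group would draw it out again. The forecaster mistook C6 for the nucleophilic carbon, which in this enamine is C9, and so expected the carbon-carbon contact to develop well before the other. The oxygen end was expected to close onto C9 afterwards, and at the saddle point that contact should still be long. On the same mistaken premise the forecaster judged the electronic match of the two partners favourable, and it judged the dipole reactive, so the barrier was expected to be low. It argued that counting from the complex would mean the cost of bringing the partners together is already paid. With one bond only partly made and the other hardly started, the transition state should lie on the early side.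

Now to the optimised saddle point, where the reacting atoms form a ring of five atoms. Where does the carbon-carbon contact stand? The geometry has C3-C6 at 2.01 Å at the transition state. On that distance, the forecast of 2.05 Å for C3-C6 came out 0.04 Å too long, which counts as a hit. And the oxygen end? There the same structure shows O1-C9 at 2.40 Å. The forecast of 2.75 Å for O1-C9 came out 0.35 Å too long. For scale, you can set beside these what the finished ring has, namely C3-C6 at 1.53 Å at the product end of the path and O1-C9 at 1.45 Å.

Lengths are one gauge, and bond orders are another. A word on definitions before we use them: bond orders are Wiberg bond orders in the IAO basis and charges are IAO charges, at B3LYP-D3(BJ)/def2-SVP. How far has each new bond come? By this gauge C3-C6 has covered 42% of the way to its product bond order at the transition state, and O1-C9 has covered 23% of the way to its product bond order. As for the pair, the two forming bonds have made 33% of their change in bond order on average. Concerning the position of the saddle point along the path, the blind forecast that the transition state would be early holds: the transition state is early.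

You may also ask which way the electrons move between the two molecules. The charges say that partner B has given up 0.14 e of charge at the transition state.

That leaves the height of the climb. You need the convention beforehand: unless something else is named, an energy here is a free energy (low modes after Grimme, 1 M) at ωB97M-V/def2-TZVP on geometries from B3LYP-D3(BJ)/def2-SVP in the gas phase, and a barrier is counted from the complex of the two partners. The two ends of the path are separated by a reaction energy in free energy (low modes after Grimme, 1 M) between the minima at the two ends of the path at ωB97M-V/def2-TZVP//B3LYP-D3(BJ)/def2-SVP in the gas phase that comes to -23.5 kcal/mol. How high is the saddle point? The calculation gives a 27.3 kcal/mol barrier in free energy (low modes after Grimme, 1 M) above the complex of the two partners at ωB97M-V/def2-TZVP//B3LYP-D3(BJ)/def2-SVP in the gas phase. Here the blind forecast of 11.0 kcal/mol for the barrier in free energy (low modes after Grimme, 1 M) above the complex of the two partners at ωB97M-V/def2-TZVP//B3LYP-D3(BJ)/def2-SVP in the gas phase came out 16.3 kcal/mol too low.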